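`O=c1o[cH:4][cH:5][cH:3][cH:7]1.CN(C)C(=O)[C:9](C)=[CH2:2]>>CN(C)C(=O)[C@:9]1(C)[C@H:4]2OC(=O)[C@H:7]([CH:3]=[CH:5]2)[CH2:2]1`

`O=c1o[cH:4][cH:5][cH:3][cH:7]1.C[C:9](C)=[CH2:2]>>C[C:9]1(C)[C@H:4]2OC(=O)[C@H:7]([CH:3]=[CH:5]2)[CH2:2]1`

The two reactions drawn here belong to one class: read from left to right, each is a Diels-Alder reaction of a 2-pyrone with an alkene.

The dimethylcarbamoyl member and the methyl member both start from the same pyrone, `O=c1o[cH:4][cH:5][cH:3][cH:7]1`, a six-membered ring of five carbons and one oxygen, with a carbonyl group on a carbon next to that oxygen. Going round the ring from the oxygen, the carbons that bear hydrogen are C4, C5, C3 and C7, and C7 is joined to the carbonyl carbon. Double bonds are drawn between C4 and C5 and between C3 and C7. The partner in each member is an alkene whose double bond joins the methylene carbon C2 to C9.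

In both members two bonds form, C7-C2 and C4-C9, and no bond is drawn as breaking. C2-C9 drops to a single bond, as do C5-C4 and C7-C3, and C3-C5 rises to a double bond.

C9 carries a methyl group in both members. Its other substituent is the one group that is changed: a dimethylcarbamoyl group, attached through its carbonyl carbon, in the dimethylcarbamoyl member, and a methyl group in the methyl member. The changed group therefore sits directly on an atom that gains a bond.

Each product is a bicyclic lactone. The ring oxygen and the carbonyl carbon of the pyrone remain as a bridge between C4 and C7, C5 and C3 make up a second bridge, and C2 and C9 a third.

A gap is called only where it is larger than 1.0 kcal/mol; all barriers here come from one level, B3LYP-D3(BJ)/def2-SVP, in the gas phase; for either member a barrier is the height above the separated molecules; one set of geometries, from B3LYP-D3(BJ)/def2-SVP, serves both kinds of energy, and the harmonic frequencies come from there too; the free energies are for 298.15 K, each molecule taken as an ideal gas at 1 atm; from two separated molecules a barrier in free energy also counts the free motion that is lost when the two move as one at the saddle point, which the electronic energy leaves out.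

The barriers in electronic energy are 17.3 kcal/mol for the dimethylcarbamoyl member and 18.5 kcal/mol for the methyl member, a gap of 1.2 kcal/mol with the dimethylcarbamoyl member as the lower.

In free energy, the dimethylcarbamoyl member has a barrier of 32.3 kcal/mol and the methyl member one of 33.3 kcal/mol: the two lie 1.0 kcal/mol apart, too close to call.

From electronic energy to free energy the dimethylcarbamoyl member's barrier moves by +15.0 kcal/mol and the methyl member's by +14.8 kcal/mol; the methyl member's barrier less the dimethylcarbamoyl member's makes a gap of +1.2 kcal/mol before the change and of +1.0 kcal/mol after, a move of 0.2 kcal/mol.

Taking the counted pairs of the class together, 183 pairs of 132 reactions, the same change of the kind of energy moves a barrier by 15.0 kcal/mol in the median and a pair's gap by 0.4 kcal/mol, sizes without sign; eight of ten gaps move by 0.7 kcal/mol or less; where the gap is called in electronic energy, in 132 pairs, the order holds in free energy in 119, turns in 1 and is too close to call in 12; the count takes in this pair too.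

If a further pair of this class is in question, what the gap is in electronic energy serves as the estimate in free energy, and eight of ten stay within 0.7 kcal/mol of that; the barriers themselves move at least twice as far: 15.0 kcal/mol in the median against 0.4 kcal/mol; none of these numbers says how accurate the harmonic treatment is.

The gap of this pair moves by 0.2 kcal/mol, which lies within the 0.7 kcal/mol that covers eight cases of ten; and the order that is called in electronic energy cannot be called in free energy.

How often such an estimate holds was counted on some computed cases of the class; for further cases it may hold less often.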